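Given `COC(=O)[C:5]1=[CH:8][C@@H:6]2C(C)(C)C[C@H:4]1[O:1][C:3]2=O>>COC(=O)[C:5]1=[CH:4]CC(C)(C)[CH:6]=[CH:8]1.O=[C:3]=[O:1]`, what becomes of C6-C3 and C4-O1, and where does the step stand in its class?

As drawn, from left to right, this step is a retro-Diels-Alder loss of carbon dioxide from the bicyclic adduct of a 2-pyrone and an alkene.

C6-C3 and C4-O1 both break, and the step joins no two atoms that are apart in the reactant. The reactant is a bicyclic lactone whose bridgeheads are C4 and C6, each drawn as a stereocentre and each bearing one hydrogen. Three bridges of two atoms each link them. One is the lactone bridge, with O1 on C4 and C3 on C6. The second is C5 and C8, joined by a drawn double bond, with C5 on C4 and C8 on C6. The third is a methylene group on C4, joined to a carbon on C6 that carries two methyl groups. C3 carries the carbonyl oxygen, C5 carries the methyl ester group, and C8 bears one hydrogen.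

The two products are carbon dioxide and a six-membered carbocycle. In carbon dioxide, C3 stands between O1 and the former carbonyl oxygen, and O1-C3 rises to a double bond. In the carbocycle, C5-C4 rises to a double bond, C6-C8 rises to a double bond, and C8-C5 drops to a single bond. C4 and C6 are the ends of the conjugated diene, and C5 and C8 are its inner carbons.

The comparison is of electronic energies in the gas phase; each reaction energy is taken between the separate, relaxed molecules of the two sides; the two levels differ in how the energy is computed, not in the structures: the geometries are those of B3LYP-D3(BJ)/def2-SVP.

This step's reaction energy reads -2.4 kcal/mol at B3LYP-D3(BJ)/def2-SVP and -1.3 kcal/mol at ωB97M-V/def2-TZVP, a shift of +1.1 kcal/mol.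

For this class (384 counted steps), the shift has a median of +1.5 kcal/mol, eight of ten from +0.7 kcal/mol to +2.7 kcal/mol; this step, one of those counted, lies inside that span.

On a further step of the class, the reaction energy at ωB97M-V/def2-TZVP is estimated as the one at B3LYP-D3(BJ)/def2-SVP plus 1.5 kcal/mol, give or take 1.2 kcal/mol, as far as that span reaches from the median; what the margin covers is the shift's spread among the counted steps, not the error of either level.

Worked on this step, -2.4 kcal/mol plus 1.5 kcal/mol makes -0.9 kcal/mol; the calculation at ωB97M-V/def2-TZVP has -1.3 kcal/mol; the difference, 0.4 kcal/mol, is inside the margin.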